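Notes for later, on one peracid step. The forecaster could see the structures, the bonds that change, the level and the medium. It could see no number from the calculation, and everything it wrote had to come from the drawing. The step as drawn is `CC[S:5]Cc1ccco1.C[C:7](=[O:3])[O:4][OH:6]>>CC[S@@:5](Cc1ccco1)=[O:6].C[C:7]([OH:3])=[O:4]`. As drawn, from left to right, this step is an oxidation of a sulfide or thiophene at sulfur by a peracid. The barrier is computed for the neutral sulfide and the neutral peracid in the gas phase, so it gives no rate, and this step alone does not show how a sulfide compares with its sulfoxide. To fix the names, partner A is `CC[S:5]Cc1ccco1`, which bears S5, and partner B is `C[C:7](=[O:3])[O:4][OH:6]`, which bears O3, O4, O6, C7 and H6.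

Read the drawing slowly. In partner A, S5 carries an ethyl group on one side and, on the other, a methylene linked to a furan ring. None of the furan ring atoms stands among the bonds that change. In partner B, C7 carries a methyl group, is double-bonded to O3 and single-bonded to O4. O4 is bonded to O6, and O6 bears H6. Follow the atoms across the arrow: O6 leaves O4 for S5, and H6 leaves O6 for O3. Two bonds form, S5-O6 and H6-O3. Two bonds break, O6-H6 and O6-O4. In the drawn acid product, C7-O3 drops to a single bond and O4-C7 rises to a double bond. O3 is now the hydroxyl oxygen and O4 the carbonyl oxygen.

Now the forecaster's line of thought. The forecaster reasoned that the sulfur lone pair would attack O6 as a nucleophile. It reasoned that O6-O4 would cleave heterolytically as H6 slid onto O3 in one concerted motion. The forecaster argued that a compact ring of O6, H6, O3, C7 and O4 would keep charge separation small. The forecaster judged that the ethyl group and the furan-bearing methylene would leave sulfur a good soft nucleophile. It thought that the furan ring would barely blunt the lone pair from one carbon away. It expected the methyl group on the peracid to leave the peroxide slightly less electrophilic. The forecaster weighed these points and guessed a value for the barrier in electronic energy.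

For the geometry, the forecaster expected O6-O4 to be stretched past its normal length and still unbroken at the saddle point. It guessed a length for that bond. It expected the proton transfer to trail the heavy-atom motion, and it guessed a length for H6-O3 as well. H6 should stay essentially bonded to O6 at that point. The forecaster pictured a stretched peroxide link and a proton just starting to move, and it concluded that the transition state would be central.

Now the calculation, taken in the same order: energy, then lengths, then how far each bond has come. What follows is electronic energy at ωB97M-V/def2-TZVP on geometries from B3LYP-D3(BJ)/def2-SVP in the gas phase, with each barrier counted from the separated molecules, wherever nothing else is named. Getting to the saddle point costs a 14.8 kcal/mol barrier at ωB97M-V/def2-TZVP//B3LYP-D3(BJ)/def2-SVP in the gas phase, in electronic energy, above the separated molecules. The blind forecast of 12.0 kcal/mol for the barrier in electronic energy above the separated molecules at ωB97M-V/def2-TZVP//B3LYP-D3(BJ)/def2-SVP in the gas phase lies 2.8 kcal/mol under the calculated value. The whole step, reactants to products, comes out at a reaction energy of -45.0 kcal/mol at ωB97M-V/def2-TZVP//B3LYP-D3(BJ)/def2-SVP in the gas phase, in electronic energy, between the separate, relaxed molecules of the two sides.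

Next, the saddle point itself. The optimised structure has a single imaginary frequency of 322i cm-1. Within that mode, S5-O6 makes up 50% of the stretching of the four forming and breaking bonds in the imaginary mode, and O6-O4 makes up 47% of the stretching of the four forming and breaking bonds in the imaginary mode. For the two bonds to hydrogen, O6-H6 makes up 0% of the stretching of the four forming and breaking bonds in the imaginary mode, and H6-O3 makes up 3% of the stretching of the four forming and breaking bonds in the imaginary mode.

On to the lengths, beginning with the peroxide link, which shows an O6-O4 distance of 1.43 Å at the reactant end of the path and an O6-O4 distance of 1.82 Å at the transition state. The forecast of 1.90 Å for O6-O4 is 0.08 Å longer than the calculated value and counts as a hit. The hydrogen comes next. Its old bond to oxygen shows an O6-H6 distance of 1.00 Å at the reactant end of the path and an O6-H6 distance of 1.00 Å at the transition state. Its new bond shows an H6-O3 distance of 1.01 Å at the product end of the path and an H6-O3 distance of 1.70 Å at the transition state. The forecast of 1.65 Å for H6-O3 is 0.05 Å shorter than the calculated value and counts as a hit. On the sulfur side the optimised structures have an S5-O6 distance of 2.17 Å and an S5-O6 distance of 1.53 Å at the product end of the path.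

Where does the charge go, and how far has each bond come? Charges are IAO charges and bond orders are Wiberg bond orders in the IAO basis, at B3LYP-D3(BJ)/def2-SVP. Between the two molecules, partner A has given up 0.42 e of charge at the transition state, and partner B has taken up 0.42 e of charge at the transition state. At the sulfur atom the calculation has a charge of 0.09 e on S5 at the reactant end of the path and a charge of 0.37 e on S5 at the transition state. The peroxide oxygen attached to C7 carries a charge of -0.18 e on O4 at the reactant end of the path and a charge of -0.33 e on O4 at the transition state.

Now the bonds themselves, at the saddle point. For the two bonds that form, the bond order of S5-O6 at the transition state, 0.44, is larger than that of H6-O3, 0.13. For the two that break, the bond order of O6-H6 at the transition state, 0.74, is larger than that of O6-O4, 0.51. Around C7 the calculation has an O4-C7 bond order of 1.33 at the transition state and a C7-O3 bond order of 1.57. Along the path the bonds change in one stage. For the hydrogen, along the path H6-O3 and O6-H6 change together. Bond by bond, O6-O4 stands at 47% of its change in bond order at the transition state, and S5-O6 stands at 35% of its change in bond order. On the hydrogen side, H6-O3 stands at 18% of its change in bond order, and O6-H6 stands at 2% of its change in bond order. On average the four forming and breaking bonds stand at 26% of their change in bond order. The blind forecast that the transition state would be central does not hold: the saddle point is early.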